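Around the reacting atoms of the ketone `C=[C:5]([C:1](C)=[O:2])[CH:7](C)C`, the carbonyl carbon C1 bears a methyl group and is double-bonded to O2. Its direct neighbour C5 is double-bonded to a methylene end and also bears an isopropyl group, whose methine carbon C7 carries one hydrogen and two methyl groups. The carbon-oxygen double bond and the carbon-carbon double bond therefore stand one bond apart. The second molecule is water, `[OH2:6]`, with O6 and H6 as its reacting atoms. The reaction as drawn is `C=[C:5]([C:1](C)=[O:2])[CH:7](C)C.[OH2:6]>>C=[C:5]([OH:6])[C:1](C)([OH:2])[CH:7](C)C`. The steps of one class all share one pattern of changing bonds between the same elements; in this step a carbon-carbon bond forms, a carbon-oxygen bond forms, a hydrogen-oxygen bond forms, a carbon-carbon bond breaks, a hydrogen-oxygen bond breaks and a carbon-oxygen double bond becomes a single bond; the members are steps that start from two molecules, taken from a public data set and computed anew. Of a structure only the changing bonds, and which of them have an atom in common, decide on membership; 10 non-hydrogen atoms is the largest member's size. The isopropyl group changes its place within the ketone: C7-C5 breaks and C1-C7 forms, which carries C7 from C5 onto C1. Water is divided between C5 and O2: O6-H6 breaks, C5-O6 forms and O2-H6 forms. C1-O2 drops to a single bond. At the saddle point the reacting atoms C5, C7, C1, O2, H6 and O6 form a ring of six atoms. What is new in the product `C=[C:5]([OH:6])[C:1](C)([OH:2])[CH:7](C)C` is a pair of hydroxyl groups, O6 on C5 and O2 on C1, and C1 now bears the isopropyl group as well as the methyl group. Counted from the separated molecules: electronic energies, gas phase, geometries from B3LYP-D3(BJ)/def2-SVP throughout. -0.3 kcal/mol: by so much this step's barrier moves from M06-2X/def2-TZVP, 80.6 kcal/mol, to ωB97M-V/def2-TZVP, 80.3 kcal/mol. The class's own record, 33 steps computed alike: a median move of -0.2 kcal/mol, eight of ten from -0.8 kcal/mol to +0.6 kcal/mol: this step lies inside that span. In the median the class hardly moves, by -0.2 kcal/mol: what matters is the allowance; take the barrier at M06-2X/def2-TZVP of a next step computed alike and add the median of its class; the barrier at ωB97M-V/def2-TZVP should lie within 0.8 kcal/mol of that: eight of ten or more of the counted steps lay inside. With nothing added this step's barriers at M06-2X/def2-TZVP and at ωB97M-V/def2-TZVP lie 0.3 kcal/mol apart; adding the median gives 80.4 kcal/mol and leaves 0.1 kcal/mol: within the allowance. The 33 steps counted include this step.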